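In `C=[C:8](C)[CH2:1][N:6](C)[CH:7]=O>>C[N:6]=[CH2:1].C=[C:8](C)[CH:7]=O`, C8-C7 forms. C1-C8 breaks. N6-C7 breaks. The steps classed with this one are steps that start from one molecule, taken from two public data sets and computed anew; they share one pattern of bonds with it: a carbon-carbon bond forms, a carbon-carbon bond breaks, a carbon-nitrogen bond breaks and a carbon-nitrogen single bond becomes a double bond. Membership goes by the changing bonds and by which of them share an atom, not by what else the molecule bears; the largest member has 10 non-hydrogen atoms. The reactant is a formamide. Its carbonyl carbon C7 bears one hydrogen and a double bond to oxygen, and its third bond goes to N6. N6 carries C7, a methyl group and the methylene carbon C1. C1 joins N6 to C8, and C8 is an alkene carbon with a double bond to a terminal methylene and a methyl group of its own. The four reacting atoms lie in the chain C8, C1, N6, C7 of the reactant, with C8 and C7 at its two ends. At the saddle point the reacting atoms C1, N6, C7 and C8 make a ring of four atoms. Two molecules come out. One is the imine `[CH2:1]=[N:6]C`. C1-N6 rises to a double bond, and N6 now bears C1 and a methyl group. The other is the unsaturated aldehyde `C=[C:8](C)[CH:7]=O`, in which the new C8-C7 bond puts the formyl carbon C7 on the alkene carbon C8, in the place C1 held. Both barriers are electronic energies in the gas phase, counted from the minimum at the reactant end of the path, on geometries from B3LYP-D3(BJ)/def2-SVP. 96.5 kcal/mol at B3LYP/def2-SVP, 95.5 kcal/mol at B3LYP-D3(BJ)/def2-SVP: this step's barrier moves by -1.0 kcal/mol between the two. Of its class 162 steps are computed alike: for them that move has a median of -0.6 kcal/mol, and eight of ten lie between -1.7 kcal/mol and +0.2 kcal/mol: this step lies inside that span. The class moves by -0.6 kcal/mol in the median, by less than its allowance; on a single step the median may help or not; the barrier at B3LYP-D3(BJ)/def2-SVP of a next step computed alike is estimated by its barrier at B3LYP/def2-SVP with the class's median added, give or take 1.1 kcal/mol: it held in eight of ten or more of these steps. If nothing is added, this step's barrier at B3LYP/def2-SVP is 1.0 kcal/mol off the one at B3LYP-D3(BJ)/def2-SVP; the class's median added gives a sum of 95.9 kcal/mol, 0.4 kcal/mol away: within the allowance. This step is one of the 162 steps counted.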